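Two bonds have to break in `C[C@:4]1(C2CCC2)[CH:7]=[CH:2][CH2:3][S:6]1(=O)=O>>C/[C:4](C1CCC1)=[CH:7]\[CH:2]=[CH2:3].O=[S:6]=O`: C4-S6 and C3-S6. Between them they hold S6 in the ring. Look for a bond that has to be made between atoms that start apart and you will find none: all the other changes lie in bonds that are already there. C4-C7 rises to a double bond, C2-C3 rises to a double bond, and C7-C2 drops to a single bond. As drawn, from left to right, this step is a cheletropic loss of sulfur dioxide from a 3-sulfolene to a diene.

Let us read the reactant atom by atom: `C[C@:4]1(C2CCC2)[CH:7]=[CH:2][CH2:3][S:6]1(=O)=O`. It holds a five-membered ring of one sulfur and four carbons. Walk round it with me. S6 carries its two oxygens and is bonded to C4 and to C3. C4 carries a methyl group and a cyclobutyl group, and it is bonded to C7. C7 is double-bonded to C2, and C2 is bonded to C3, a methylene carbon. So the two carbons on S6 differ: one has two carbon groups on it, the other has two hydrogens.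

What do you get once S6 has left? Two species: S6 with its two oxygens, `O=S=O`, and the open chain `[CH2:3]=[CH:2]/[CH:7]=[C:4](\C)C1CCC1`, the diene. In that chain C3 is the methylene end, C4 is the other end with the methyl and cyclobutyl groups, and C7 and C2 are the two carbons in the middle.

Here is what is open. How high is the barrier? Where on the path does the transition state lie? And do C4-S6 and C3-S6 change together, or one after the other? Keep those three questions in front of you as we walk along the path from the reactant end.

Two conventions come in here. By bond order is meant the Wiberg bond order in the IAO basis. Barriers are counted from the minimum at the reactant end of the path; unless something else is named they are given in electronic energy, in the gas phase, at B3LYP-D3(BJ)/def2-SVP.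

Begin with the two bonds to S6, the pair to watch all along. 2% into the stretch of the path in which the bonds change, the electronic energy at B3LYP-D3(BJ)/def2-SVP in the gas phase stands at 4.4 kcal/mol above the minimum at the reactant end of the path; C4-S6 is 1.98 Å long (bond order 0.64), C3-S6 is 1.86 Å long (0.73).

Now move on to the middle of the stretch and look at the same pair, C4-S6 and C3-S6. 50% into that stretch the energy stands at 19.9 kcal/mol; C4-S6 is 2.44 Å long (bond order 0.28), C3-S6 is 2.27 Å long (0.38).

The point at 50% of that stretch is not the path's end: its energy stands 20.7 kcal/mol above the minimum at the product end of the path. Overall the step has a -0.8 kcal/mol reaction energy in electronic energy between the minima at the two ends of the path at B3LYP-D3(BJ)/def2-SVP in the gas phase.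

So where is the transition state? The transition state comes at 51% of the stretch of the path in which the bonds change, and judged by how far the bond changes have come, the transition state is central.

How many stages does the path have? The path runs in one stage.

And the pair of bonds, which goes when? C4-S6 is half changed at 40% of the stretch of the path in which the bonds change, and C3-S6 is half changed at 50% of that stretch.

Now the height of the climb. The calculation gives a barrier in electronic energy above the minimum at the reactant end of the path at B3LYP-D3(BJ)/def2-SVP in the gas phase that comes to 19.9 kcal/mol. Right beside it stands a barrier in electronic energy above the minimum at the reactant end of the path at ωB97M-V/def2-TZVP//B3LYP-D3(BJ)/def2-SVP in the gas phase that comes to 33.4 kcal/mol. On the same geometries the more reliable ωB97M-V/def2-TZVP gives this step a reaction energy of +11.1 kcal/mol. In electronic energy the step is therefore uphill, not downhill.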